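The question is which bonds the step `COc1ccc(C[S@@H+:7][SiH2-:6])cc1>>COc1ccc(C[S:7][SiH3:6])cc1` makes and breaks, and what the calculation then gives for it. In the reactant `COc1ccc(C[SH+:7][SiH2-:6])cc1`, S7 bears a benzyl group, whose ring has a methoxy group para to the methylene, and it also bears H7 and Si6, while Si6 bears two hydrogens of its own. The step drawn here, read from left to right, is a shift of a hydrogen from sulfur to silicon in the Lewis adduct of a silylene with a single thiol molecule, the second half of the insertion into the S-H bond, computed in the gas phase. As drawn, S7 has a positive formal charge and Si6 a negative one, and these two charges cancel within the one molecule. The product `COc1ccc(C[S:7][SiH3:6])cc1` is a neutral molecule with no formal charge on any atom, and each side of the arrow is a single molecule made of the same atoms. Two bonds change. The Si6-H7 bond forms and is new on the product side. The S7-H7 bond breaks and is gone on the product side. S7 holds three bonds in the reactant and two in the product, and Si6 holds three bonds in the reactant and four in the product, with three hydrogens on it once H7 is counted. S7 and Si6 are bonded to each other on both sides as drawn, so the exchange of H7 is confined to one pair of neighbouring atoms. The class is one in which one molecule becomes another; a reaction energy here is the product side's energy less the reactant side's, taken between the reactant and the product, each at its lowest located minimum; the geometries, the harmonic frequencies and the energies all come from one level, B3LYP-D3(BJ)/def2-SVP in the gas phase. For this step the calculation gives a reaction energy of -43.4 kcal/mol in electronic energy and of -42.5 kcal/mol with zero-point energy: its correction is +0.9 kcal/mol. Every vibration keeps some energy even at absolute zero, its zero-point energy, and the correction is the change of that energy; the number of molecules stays the same, so no free motion is traded for vibration: the correction comes from vibrations that have grown stiffer or softer. Leaving the class aside and counting all 17,607 computed steps in which one molecule becomes another, none larger than 26 non-hydrogen atoms, the corrections centre on a median of 0.0 kcal/mol, with four in five between -0.9 kcal/mol and +1.9 kcal/mol; where no class is known, the rule by the count of molecules adds nothing to the electronic reaction energy; keep a margin of 1.9 kcal/mol. For the 141 steps counted in this class alone the correction has a median of +0.8 kcal/mol and spans +0.7 kcal/mol to +1.0 kcal/mol in four cases of five; this step's own correction lies inside that range. Knowing the class sharpens the estimate: add 0.8 kcal/mol to the electronic reaction energy of a further step to reach the one with zero-point energy, margin 0.2 kcal/mol, that range's farthest reach from its median, which covers at least four in five of the counted steps; what the margin covers is the correction's spread, not the error of a reaction energy. This step by the count of molecules: -43.4 kcal/mol unchanged, against -42.5 kcal/mol from the calculation, a gap of 0.9 kcal/mol, inside the count's margin of 1.9 kcal/mol. With the class known, -43.4 kcal/mol plus 0.8 kcal/mol comes to -42.6 kcal/mol, which leaves 0.1 kcal/mol to the computed -42.5 kcal/mol, inside the class's margin of 0.2 kcal/mol; the nearer estimate is the class's.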